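`C[N-:3][N+:6]#[C:9]C(F)(F)F.C[C:2](C)=[CH2:4]`

What does one methylsulfonyl group on C2 do to this ring closure? I start with the drawn reaction of the methyl member: `C[N-:3][N+:6]#[C:9]C(F)(F)F.C[C:2](C)=[CH2:4]>>C[N:3]1[N:6]=[C:9](C(F)(F)F)[CH2:4][C:2]1(C)C`. N3 carries the minus sign and N6 the plus sign as drawn. C9 is triply bonded to N6 and bears the trifluoromethyl group. The partner is `[CH2:4]=[C:2](C)C`, with two methyl groups on C2 and a methylene end at C4. Two bonds form: C9-C4 and N3-C2. C4-C2 drops to a single bond. C9-N6 ends up drawn as a double bond. The new ring holds five atoms: N3, N6, C9, C4 and C2.

Now the one change. The other member has the partner `CS(=O)(=O)[C:2](C)=[CH2:4]`. One methyl group on C2 has become a methylsulfonyl group. Its sulfur is bonded straight to C2. So the change sits directly on an atom that takes a new bond. The molecule with N3 and C9 is the same in both members.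

I have three questions. What happens to the barrier? What differs at the transition state? Where does the step end?

I need energies now. The level is ωB97M-V/def2-TZVP//B3LYP-D3(BJ)/def2-SVP in the gas phase and the energies are given in electronic energy, unless something else is named; a barrier is counted from the separated molecules. I take the barrier. In the calculation, from the methyl member to the methylsulfonyl member the barrier in electronic energy above the separated molecules at ωB97M-V/def2-TZVP//B3LYP-D3(BJ)/def2-SVP in the gas phase goes down by 6.4 kcal/mol, from 6.8 kcal/mol to 0.4 kcal/mol.

Next come the transition states, one member beside the other. Bond orders are Wiberg bond orders in the IAO basis and charges are IAO charges, at B3LYP-D3(BJ)/def2-SVP. The transition state is early in both members. I go to the bond at the changed atom, N3-C2. How far has it come in each member? And C9-C4, at the methylene end? The charge on C9 belongs to the same question. The two members are about the same in the share of its change in bond order that C9-C4 has made, the share of its change in bond order that N3-C2 has made and the charge on C9, all at the transition state.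

That leaves the other atoms. C2 carries the new group. What charge sits on it? Here the charge on C2 at the transition state of the methyl member, 0.07 e, is more positive than that at the transition state of the methylsulfonyl member, -0.22 e. I move across the double bond to C4. The charge on C4 at the transition state of the methyl member, -0.31 e, is more negative than that at the transition state of the methylsulfonyl member, -0.28 e.

Now the end of the step, the finished ring. The reaction energy in electronic energy between the separate, relaxed molecules of the two sides at ωB97M-V/def2-TZVP//B3LYP-D3(BJ)/def2-SVP in the gas phase for the methyl member, -74.9 kcal/mol, and that for the methylsulfonyl member, -75.6 kcal/mol, are about the same.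

I look at the barriers once more. In the calculation, the barrier in electronic energy above the separated molecules at B3LYP-D3(BJ)/def2-SVP in the gas phase for the methylsulfonyl member, -7.2 kcal/mol, is lower than that for the methyl member, 2.1 kcal/mol.

One reacting atom is left: N3, the partner of C2 in the new bond. The charge on N3 at the transition state of the methylsulfonyl member, -0.16 e, is more positive than that at the transition state of the methyl member, -0.21 e. Does the charge on N3 go along with the barrier here? In this pair the lower barrier in electronic energy above the separated molecules at ωB97M-V/def2-TZVP//B3LYP-D3(BJ)/def2-SVP in the gas phase goes with the less negative charge on N3 at the transition state.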